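Start from the drawing: `Clc1ccc([C:8](=[O:4])[CH2:3][SiH3:2])cc1>>Clc1ccc([C:8]([O:4][SiH3:2])=[CH2:3])cc1`. On the left, the silyl group, with Si2 at its centre, sits on C3, a methylene carbon. C3 is bonded to C8, the carbonyl carbon, and O4 is the carbonyl oxygen. C8 also bears a benzene ring with a chlorine at the position opposite.

Which bonds must change? On the right, the silyl group sits on O4, so Si2-O4 forms and Si2-C3 breaks. As drawn, C3-C8 rises to a double bond and C8-O4 drops to a single bond.

The step drawn here, read from left to right, is a 1,3-shift of a silyl group from carbon to oxygen.

Where do the structures for this step come from? The saddle point and the minima on both sides were optimised at B3LYP-D3(BJ)/def2-SVP, in gas phase. Every other level here is a single point on those structures. Two questions are open: how high is the barrier at the geometry's own level, and what do the other levels give?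

Here the level is B3LYP-D3(BJ)/def2-SVP in the gas phase, energies are told in electronic energy and a barrier is measured from the reactant at its lowest located minimum, save where something else is named. For the saddle point of the silyl shift, the optimisation level gives a barrier of 30.4 kcal/mol in electronic energy above the reactant at its lowest located minimum at B3LYP-D3(BJ)/def2-SVP in the gas phase. A single point on the structures comes out at a barrier of 29.3 kcal/mol in electronic energy above the reactant at its lowest located minimum at B3LYP-D3(BJ)/6-31G(d)//B3LYP-D3(BJ)/def2-SVP in the gas phase. A further single point yields a barrier of 27.3 kcal/mol in electronic energy above the reactant at its lowest located minimum at B3LYP-D3(BJ)/def2-TZVP//B3LYP-D3(BJ)/def2-SVP in the gas phase.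

What separates the two minima of the step? The optimised structures have a reaction energy of -4.4 kcal/mol in electronic energy between the reactant and the product, each at its lowest located minimum at B3LYP-D3(BJ)/def2-SVP in the gas phase. The first single point gives a reaction energy of -3.3 kcal/mol in electronic energy between the reactant and the product, each at its lowest located minimum at B3LYP-D3(BJ)/6-31G(d)//B3LYP-D3(BJ)/def2-SVP in the gas phase. The second gives a reaction energy of -8.3 kcal/mol in electronic energy between the reactant and the product, each at its lowest located minimum at B3LYP-D3(BJ)/def2-TZVP//B3LYP-D3(BJ)/def2-SVP in the gas phase.

How large is each shift of the barrier against the geometry's own level? Take the levels in the same order. With B3LYP-D3(BJ)/def2-SVP as the reference, B3LYP-D3(BJ)/6-31G(d)//B3LYP-D3(BJ)/def2-SVP gives a barrier, counted from the reactant at its lowest located minimum, that is 1.1 kcal/mol lower, in electronic energy in the gas phase. For the remaining level, with B3LYP-D3(BJ)/def2-SVP as the reference, B3LYP-D3(BJ)/def2-TZVP//B3LYP-D3(BJ)/def2-SVP gives a barrier, counted from the reactant at its lowest located minimum, that is 3.1 kcal/mol lower, in electronic energy in the gas phase.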